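Bonds to make and break in `C[Si](C)(C)C[N+:2](=[CH2:1])[CH-:10]/[CH:7]=[CH:5]\[CH3:3]>>C[Si](C)(C)C[N:2]([CH3:1])/[CH:10]=[CH:7]\[CH:5]=[CH2:3]`: H3-C1 forms, H3-C3 breaks. So one hydrogen, H3, leaves the methyl carbon C3 and ends up on the methylene carbon C1, which is bonded to N2. Reading the two sides against each other, the chain has to reorganise as well: C3-C5 rises to a double bond, C5-C7 drops to a single bond, C7-C10 rises to a double bond, and N2-C1 drops to a single bond. On the left, N2 carries a formal plus charge and C10 a formal minus charge. On the right, both charges are gone and N2 is neutral, with three single bonds to carbon. The trimethylsilylmethyl group on N2 comes through the step unchanged as drawn.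

The step drawn here, read from left to right, is a [1,6] shift of hydrogen from a methyl group, cis to the dipole on the far carbon of the vinyl group, to the methylene end of a vinyl azomethine ylide, giving an N-methyl-1-aminodiene.

The saddle point and the minima on both sides were optimised at B3LYP-D3(BJ)/def2-SVP in the gas phase; every other level in these notes is a single point on those structures. Open questions: how high does the saddle point for moving H3 stand above the reactant, how much energy separates reactant from product, and how far do those numbers differ from one level to the next?

Convention for these notes: unless something else is named, barriers are counted from the reactant at its lowest located minimum and given in electronic energy, in the gas phase, at B3LYP-D3(BJ)/def2-SVP.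

For the transfer of H3 from C3 to C1, the calculation has a barrier of 6.3 kcal/mol above the reactant at its lowest located minimum, in electronic energy at B3LYP-D3(BJ)/def2-SVP in the gas phase. Taking the step through to `C=C/C=C\N(C)C[Si](C)(C)C`, it arrives at a reaction energy of -19.7 kcal/mol between the reactant and the product, each at its lowest located minimum, in electronic energy at B3LYP-D3(BJ)/def2-SVP in the gas phase.

Now the basis set. B3LYP-D3(BJ)/6-31G(d) keeps the functional of the optimisation and swaps in another basis set, as a single point. For the saddle point this gives a barrier of 6.4 kcal/mol above the reactant at its lowest located minimum, in electronic energy at B3LYP-D3(BJ)/6-31G(d)//B3LYP-D3(BJ)/def2-SVP in the gas phase. For the two ends of the step it gives a reaction energy of -20.5 kcal/mol between the reactant and the product, each at its lowest located minimum, in electronic energy at B3LYP-D3(BJ)/6-31G(d)//B3LYP-D3(BJ)/def2-SVP in the gas phase. Set against B3LYP-D3(BJ)/def2-SVP, B3LYP-D3(BJ)/6-31G(d)//B3LYP-D3(BJ)/def2-SVP moves the barrier, counted from the reactant at its lowest located minimum, by 0.1 kcal/mol: the two values count as about the same; both barriers are in electronic energy in the gas phase.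

Then another functional, with a basis set of its own as well: ωB97X-D/6-311+G(d,p), again a single point on the optimised structures. The saddle point here comes out with a barrier of 6.9 kcal/mol above the reactant at its lowest located minimum, in electronic energy at ωB97X-D/6-311+G(d,p)//B3LYP-D3(BJ)/def2-SVP in the gas phase. The two ends of the step carry a reaction energy of -22.6 kcal/mol between the reactant and the product, each at its lowest located minimum, in electronic energy at ωB97X-D/6-311+G(d,p)//B3LYP-D3(BJ)/def2-SVP in the gas phase. Set against B3LYP-D3(BJ)/def2-SVP, ωB97X-D/6-311+G(d,p)//B3LYP-D3(BJ)/def2-SVP moves the barrier, counted from the reactant at its lowest located minimum, by 0.6 kcal/mol: the two values count as about the same; both barriers are in electronic energy in the gas phase.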